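Let us begin at the board with the groups around the reacting atoms, and write the step down as drawn: `Clc1ccccc1[N:2]=[N+:4]=[N-:1].COC[C:6]#[CH:9]>>COC[c:6]1[n:2](-c2ccccc2Cl)[n:4][n:1][cH:9]1`. In the nitrogen chain on the left, N2 carries the benzene ring, and that ring has a chlorine on the carbon next to the one bonded to N2. N2 is joined to N4, the central nitrogen with the formal positive charge, and N4 is joined to N1, the terminal nitrogen with the formal negative charge. In the triple bond on the right, C6 carries a methylene group with a methoxy group on it, and C9 carries a hydrogen.

Now we read across to the right-hand side of the arrow. There N2 is bonded to C6, and N1 is bonded to C9: N2-C6 and N1-C9 are the two new bonds. The drawn product has a five-membered ring of three nitrogens and two carbons. N4 stands between N2 and N1 in it, and C6 and C9 remain bonded to each other. N2 keeps the chlorinated benzene ring, C6 keeps the methylene group with its methoxy group, and C9 keeps its hydrogen.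

As drawn, from left to right, this step is a 1,3-dipolar cycloaddition of an azide to an alkyne.

We fix our terms for the path. The level is B3LYP-D3(BJ)/def2-SVP in the gas phase, the energies are given in electronic energy and a barrier is counted from the complex of the two partners, unless something else is named. By bond order is meant the Wiberg bond order in the IAO basis. The path runs in one stage.

We walk along the path from the reactant end, with N2, C6, N1 and C9 in view. Where on that path does the transition state lie? The transition state comes at 31% of the stretch of the path in which the bonds change. Let us read N2-C6 and N1-C9 at that place. The point at 31% of the stretch of the path in which the bonds change has an electronic energy at B3LYP-D3(BJ)/def2-SVP in the gas phase of 18.0 kcal/mol above the complex of the two partners, with 2.24 Å for N2-C6 (bond order 0.25), 2.09 Å for N1-C9 (0.34).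

How high is this saddle point? The calculation finds an 18.0 kcal/mol barrier in electronic energy above the complex of the two partners at B3LYP-D3(BJ)/def2-SVP in the gas phase. Right beside it we write a 22.5 kcal/mol barrier in electronic energy above the complex of the two partners at ωB97M-V/def2-TZVP//B3LYP-D3(BJ)/def2-SVP in the gas phase.

How far along their way are the two forming bonds in this structure? Early or late is judged here by the bond orders: on average the two forming bonds have come 23% of their way at the transition state (early under 40%, late over 60%), which makes it early; the place on the way, in per cent of the stretch, is a second measure.

We go on along the path and look again at N2-C6 and N1-C9. The point at 99% of the stretch of the path in which the bonds change has an electronic energy at B3LYP-D3(BJ)/def2-SVP in the gas phase of 51.1 kcal/mol below the complex of the two partners, with 1.47 Å for N2-C6 (bond order 1.13), 1.38 Å for N1-C9 (1.29). At 99% of that stretch the path is not yet at its end: the energy there lies 13.1 kcal/mol above the minimum at the product end of the path. We note a reaction energy of -64.2 kcal/mol in electronic energy between the minima at the two ends of the path at B3LYP-D3(BJ)/def2-SVP in the gas phase.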